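`C[S@@:9](=O)[O:3][CH2:4][C:5](c1cccc(F)c1)=[CH2:2]`

A: At the saddle point the reacting atoms form a ring of five atoms, S9, O3, C4, C5 and C2, and the step is drawn as `C[S@@:9](=O)[O:3][CH2:4][C:5](c1cccc(F)c1)=[CH2:2]>>C[S@:9](=O)([CH2:2][C:5](c1cccc(F)c1)=[CH2:4])=[O:3]`.

B: What do you call that step?

A: As drawn, from left to right, this step is a [2,3] rearrangement of an allyl sulfinate to an allyl sulfone.

B: Read me the bonds from the two ends of the drawing.

A: In the reactant S9 carries the methyl group, an oxygen and O3, and O3 is joined to C4. C4 is joined to C5, which bears the fluorophenyl group and a double bond to the methylene end C2. C4-O3 breaks. C2-S9 forms. C2-C5 drops to a single bond. C5-C4 rises to a double bond, and O3-S9 rises to a double bond.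

B: So sulfur ends up bonded to carbon, and O3 stays on sulfur alone. Where do the geometries come from?

A: The saddle point and the minima on both sides were optimised at B3LYP-D3(BJ)/def2-SVP. Each of the four other levels is a single point on those geometries.

B: Then I have three questions. How high is the barrier at each level? What sign does the reaction energy carry at each level? And how many units separate each barrier from the one at the geometry's own level?

A: Take the barrier. For the energies, the level here is B3LYP-D3(BJ)/def2-SVP in the gas phase and the kind of energy electronic energy, save where another is named; a barrier is measured from the reactant at its lowest located minimum. With the saddle point and the minima on both sides kept as optimised at B3LYP-D3(BJ)/def2-SVP, the barrier in electronic energy above the reactant at its lowest located minimum in the gas phase comes to 36.2 kcal/mol at B3LYP-D3(BJ)/def2-SVP, 34.8 kcal/mol at B3LYP-D3(BJ)/6-31G(d), 43.9 kcal/mol at M06-2X/6-31G(d), 38.1 kcal/mol at M06-2X/def2-TZVP and 30.6 kcal/mol at PBE0-D3(BJ)/def2-TZVP.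

B: Now the reaction energies, in the same sequence of levels.

A: The step starts with a reaction energy in electronic energy between the reactant and the product, each at its lowest located minimum at B3LYP-D3(BJ)/def2-SVP in the gas phase that comes to 3.8 kcal/mol. Changing the basis set brings a reaction energy in electronic energy between the reactant and the product, each at its lowest located minimum at B3LYP-D3(BJ)/6-31G(d)//B3LYP-D3(BJ)/def2-SVP in the gas phase that comes to 0.5 kcal/mol.

B: And the next pair of levels?

A: This rearrangement shows a reaction energy in electronic energy between the reactant and the product, each at its lowest located minimum at M06-2X/6-31G(d)//B3LYP-D3(BJ)/def2-SVP in the gas phase that comes to 1.8 kcal/mol. Next comes a reaction energy in electronic energy between the reactant and the product, each at its lowest located minimum at M06-2X/def2-TZVP//B3LYP-D3(BJ)/def2-SVP in the gas phase that comes to -8.9 kcal/mol.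

B: One level is still open.

A: It gives a reaction energy in electronic energy between the reactant and the product, each at its lowest located minimum at PBE0-D3(BJ)/def2-TZVP//B3LYP-D3(BJ)/def2-SVP in the gas phase that comes to -14.4 kcal/mol.

B: Back to the barrier, then. Set each level against the level of the geometry, in the same sequence.

A: Staying with the same saddle point, with B3LYP-D3(BJ)/def2-SVP as the reference, B3LYP-D3(BJ)/6-31G(d)//B3LYP-D3(BJ)/def2-SVP gives a barrier, counted from the reactant at its lowest located minimum, that is 1.4 kcal/mol lower, in electronic energy in the gas phase.

B: And the two single points after that one?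

A: For the first, with B3LYP-D3(BJ)/def2-SVP as the reference, M06-2X/6-31G(d)//B3LYP-D3(BJ)/def2-SVP gives a barrier, counted from the reactant at its lowest located minimum, that is 7.7 kcal/mol higher, in electronic energy in the gas phase. For the second, with B3LYP-D3(BJ)/def2-SVP as the reference, M06-2X/def2-TZVP//B3LYP-D3(BJ)/def2-SVP gives a barrier, counted from the reactant at its lowest located minimum, that is 1.9 kcal/mol higher, in electronic energy in the gas phase.

B: That leaves the last level.

A: For this one, with B3LYP-D3(BJ)/def2-SVP as the reference, PBE0-D3(BJ)/def2-TZVP//B3LYP-D3(BJ)/def2-SVP gives a barrier, counted from the reactant at its lowest located minimum, that is 5.6 kcal/mol lower, in electronic energy in the gas phase.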